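I look at the drawn structures first. The diene `[CH2:4]=[CH:3][CH:2]=[CH2:7]` carries no substituent: four carbons in a row, C4, C3, C2 and C7, with hydrogens alone on them. The dienophile `CO/[CH:6]=[CH:8]/C=O` has its double bond between C6 and C8. C6 bears the methoxy group. C8 bears the aldehyde group. The two groups stand trans across C6-C8.

Now I commit to the connections. Two bonds form: C4-C6 and C7-C8. C6-C8 drops to a single bond. C4-C3 drops to a single bond, and C2-C7 drops to a single bond as well. C3-C2 rises to a double bond. The ring in `CO[C@@H:6]1[CH2:4][CH:3]=[CH:2][CH2:7][C@H:8]1C=O` counts six carbons, with the methoxy group on C6 and the aldehyde group on C8.

Now the fork. Both paths make the same bonds, and the change on each is `[CH2:4]=[CH:3][CH:2]=[CH2:7].CO/[CH:6]=[CH:8]/C=O>>CO[C@@H:6]1[CH2:4][CH:3]=[CH:2][CH2:7][C@H:8]1C=O`. They go by two names, endo and exo. On each, the reacting atoms of the transition state form a ring of six atoms, with the diene s-cis.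

What would one expect from the structures alone? The forecaster reasoned that the aldehyde group would be the activating group. The forecaster pictured that group tucked beneath the diene on the endo path. The forecaster reasoned that its carbonyl carbon could then overlap with the diene at C3 and C2. That overlap was expected to lower the endo barrier. On the exo path the methoxy group should take that place. The forecaster thought that the methoxy group would offer no comparable overlap. It expected repulsion between the methyl on the oxygen and the hydrogens at C4 and C7. The forecaster argued that the compact endo geometry would gain some attraction from the stacked carbonyl. The forecaster expected that the endo path would have the lower barrier.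

What follows is electronic energy at ωB97M-V/def2-TZVP on geometries from B3LYP-D3(BJ)/def2-SVP in the gas phase wherever nothing else is named, with each barrier counted from the separated molecules. On the barriers, the blind forecast that the endo path would have the lower barrier does not hold: the barrier in electronic energy above the separated molecules at ωB97M-V/def2-TZVP//B3LYP-D3(BJ)/def2-SVP in the gas phase on the endo path, 24.6 kcal/mol, and that on the exo path, 25.1 kcal/mol, are about the same.

I turn to the geometry. Each transition state has two forming bonds to measure, C4-C6 and C7-C8. Bond orders are Wiberg bond orders in the IAO basis, at B3LYP-D3(BJ)/def2-SVP. I take the endo path now. The saddle point there has lengths of 2.01 Å for C4-C6 and 2.42 Å for C7-C8 at the endo transition state. At the endo transition state, C4-C6 is further along than C7-C8. I go to the exo path. Its saddle point has lengths of 1.99 Å for C4-C6 and 2.46 Å for C7-C8 at the exo transition state. At the exo transition state, C4-C6 is further along than C7-C8.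

I line the two barriers up once more. The barrier in electronic energy above the separated molecules at ωB97M-V/def2-TZVP//B3LYP-D3(BJ)/def2-SVP in the gas phase of the exo path and that of the endo path lie 0.5 kcal/mol apart, which counts as about the same. The endo path and the exo path lie too close to name a winner.

What sets the two transition states apart? I check the shared features once. The two paths are about the same in the C4-C6 distance, the mean share of their change in bond order that the two forming bonds have made and the synchronicity, all at the transition state. One distance is left to compare. C7-C8 at the endo transition state, 2.42 Å, is shorter than that bond at the exo transition state, 2.46 Å.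

Now the product side. The reaction energy in electronic energy between the separate, relaxed molecules of the two sides at ωB97M-V/def2-TZVP//B3LYP-D3(BJ)/def2-SVP in the gas phase on the endo path, -37.8 kcal/mol, and that on the exo path, -37.8 kcal/mol, are about the same.

One more comparison of the two barriers remains. The barrier in electronic energy above the separated molecules at B3LYP-D3(BJ)/def2-SVP in the gas phase on the endo path, 18.3 kcal/mol, and that on the exo path, 18.6 kcal/mol, are about the same.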